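How do I read two unrelated reactions side by side, from the drawings to the final numbers?

Start with the named atoms, and take the first reaction as drawn: `C=C([C:11](C)=[O:8])[CH:10](N)[OH:5]>>C=C([CH:11](C)[OH:8])[C:10](N)=[O:5]`. C11 is the carbonyl carbon of a ketone: it carries a methyl group, and O8 is its carbonyl oxygen. C10 is a saturated carbon that holds an amino group, the hydrogen H10 and the hydroxyl oxygen O5, and H5 is the hydrogen on O5. C10 and C11 are both attached to one alkene carbon, whose partner in the double bond is a terminal methylene group, and they have no bond to each other. The ketone carbon and the carbon bearing nitrogen and oxygen therefore stand two bonds apart, with the alkene carbon between them.

Now follow the labels across the arrow. H10 leaves C10 and lands on C11, and H5 leaves O5 and lands on O8. In terms of bonds, C11-H10 forms, O8-H5 forms, C10-H10 breaks and O5-H5 breaks. C10-O5 rises to a double bond, and C11-O8 drops to a single bond. The reacting atoms form a ring of six at the transition state, running C10, H10, C11, O8, H5, O5 and back to C10. At the end the ketone is gone: C11 is the carbon of a secondary alcohol, with its methyl group, the former H10 and a hydroxyl group made of O8 and the former H5. C10 has become the carbonyl carbon of a primary amide and keeps its amino group. The methylene group and the alkene carbon stand where they stood, and no bond between two carbons changes.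

The second reaction is drawn as `C/[C:4](=[CH:3]/O)[C:9](O)(O)[CH:14]=O>>C[C:4]([CH:3](O)[CH:14]=O)=[C:9](O)O`. Its labels sit on four carbons. C3 is an alkene carbon carrying one hydroxyl group and one hydrogen. C4, its partner in the double bond, carries a methyl group and is joined to C9. C9 is a saturated carbon with two hydroxyl groups on it, and it also holds C14, the carbon of a formyl group.

Across this arrow the formyl group moves from C9 to C3. C3-C14 forms and C9-C14 breaks. C3-C4 drops to a single bond, and C9-C4 rises to a double bond. The reacting atoms form a ring of four at the transition state: C3, C4, C9 and C14. At the end C9 is an alkene carbon with its two hydroxyl groups, C3 is a saturated carbon holding its hydroxyl group, its hydrogen and the formyl group, and C4 keeps its methyl group. Every hydrogen stays on the atom that held it at the start.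

Now lay the two drawings next to each other. Each product is an isomer of its reactant. Each reaction shows a carbon-carbon double bond, a carbon-oxygen double bond and at least one hydroxyl group on both sides of its arrow. Much else sets them apart. Nitrogen appears in the first reaction alone. In the first reaction the carbon framework stays intact and a carbonyl group appears at a new carbon; in the second the framework is rebuilt, the formyl group travels whole, and the carbon-carbon double bond moves. In the first drawing the hydrogens sit on the methylene group, the methyl group, the amino group, the hydroxyl group and the carbon between nitrogen and oxygen. In the second they sit on the methyl group, the three hydroxyl groups, the formyl carbon and the alkene carbon.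

Side by side, one or more of the bonds that form or break in the first reaction end at a hydrogen atom, in the second reaction none does; both start from one molecule and end as one; the two are paired because their electronic barriers lie within 5.0 kcal/mol, their heavy atoms within three, they share no molecule and are not of one class.

Keep in view the ring of six reacting atoms in the first reaction and the ring of four in the second.

Each barrier is counted from the minimum at the reactant end of the path; all stand at ωB97M-V/def2-TZVP on geometries from B3LYP-D3(BJ)/def2-SVP in the gas phase.

Temperature 298.15 K; zero-point and thermal terms from a frequency calculation at B3LYP-D3(BJ)/def2-SVP.

From electronic energy to free energy, the first reaction's barrier in kcal/mol reads 58.1 (electronic energy), 53.2 (zero-point energy added), 52.8 (enthalpy), 54.0 (free energy, harmonic, 1 atm), 53.7 (free energy, low modes after Grimme, 1 M).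

The second reaction's barrier in kcal/mol: electronic energy 55.0; with zero-point energy 54.0; enthalpy 53.4; free energy (harmonic, 1 atm) 55.6; free energy (low modes after Grimme, 1 M) 55.0.

A move of the standard state from 1 atm to 1 M changes neither free-energy barrier: one species goes in and one saddle point comes out in each reaction.

Apart from the standard state, the last step moves the first reaction's barrier by about -0.3 and the second's by about -0.7 kcal/mol: the low modes' treatment after Grimme.

The first reaction's barrier is the higher by 3.1 kcal/mol in electronic energy and the lower by 1.3 kcal/mol in free energy (low modes after Grimme, 1 M): the two have changed places.

Zero-point energy gives -3.9, the step to enthalpy +0.2, the step to free energy -1.0 and the last step +0.3 kcal/mol to the first reaction's barrier less the second's; a plus raises the first reaction's barrier against the second's.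

The largest of the four parts is that of zero-point energy; among pairs of this kind (a hydrogen at the changing bonds in one reaction alone; both from one molecule to one) chosen as this one is, computed alike, in which one step leads at all, it is that step in 74 of every 100.

Zero-point energy shifts the first reaction's barrier by -4.9 and the second reaction's by -1.0 kcal/mol; the lower of the two steps is the first reaction's.

The bond C10-H10 stands on the carbon that carries the amino group and the hydroxyl group, next to the alkene carbon.

Before anything changes the first reaction has nine bonds to hydrogen as drawn, the second eight.

The first reaction has nine modes above 2,500 cm-1 in the reactant and seven at the saddle point; the second has eight and eight; in both the first count equals the number of bonds to hydrogen atoms; in the first reaction two bonds to hydrogen break, C10-H10 and O5-H5, and two such modes are missing at the saddle point; in the second reaction none breaks and none is missing.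

Of the two zero-point steps the modes above 2,500 cm-1 give -9.3 in the first reaction and +0.1 kcal/mol in the second, the lower in the first reaction; all other modes together give +4.4 in the first and -1.1 kcal/mol in the second.

As in 79 of 100 pairs of this kind, the reaction with a hydrogen among the atoms whose bonds form or break has the lower zero-point step; this share is counted over all pairs of the kind, and asks only which zero-point step is the lower.

The modes above 2,500 cm-1 are the stretches of the bonds to hydrogen; in the first reaction the two bonds to hydrogen that break have no such stretch at the saddle point, and these stretches' zero-point energy comes off the barrier; all other modes together close again 5.5 kcal/mol of the gap of 9.4 kcal/mol that the modes above 2,500 cm-1 put between the two zero-point steps.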